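Look at the two molecules as drawn, and ask what sits on the reacting atoms. The first partner is `[H]/N=[N:7]\[O:2]C`: N7 is doubly bonded to a second nitrogen that carries a hydrogen, and it is singly bonded to O2, which carries a methyl group. The second partner is `N/[CH:1]=[CH:9]\N`: C1 and C9 share a double bond, and each carbon carries one hydrogen and one amino group. The product is `[H]/N=[N:7]\[CH:9](N)[CH:1](N)[O:2]C`. Which bonds have to change? N7-C9 forms, O2-C1 forms, and O2-N7 breaks. The double bond between the two carbons is drawn as a single bond in the product. The four reacting atoms make a ring of four in the transition state.

What would you expect from the structures alone? A forecaster who saw only the structures expected a synchronous four-center addition to be a poor route. The forecaster reasoned that the two amino groups should make the alkene carbons strongly nucleophilic. It reasoned that the carbon left behind would be a cationic center steadied by its own amino group. The forecaster thought that N7 would act as the electrophile, and that the weak bond to O2 would lengthen in the same motion as the attack by C9. The forecaster expected this part to cost the energy and to define the saddle point. The freed oxygen should then collapse onto C1 at scarcely any further cost, so the forecaster pictured two distinguishable stages through a single saddle point. On the height, the forecaster argued that a strong nucleophile and a well-matched electrophile would help, while it thought that the gas phase would give no support to the charge separation. The forecaster judged that the saddle point would sit about midway, since it pictured the new bond to carbon as partly made and the bond to oxygen as partly stretched.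

Now walk the path. Two conventions come before anything else. For the energies, unless something else is named, an energy here is an electronic energy at B3LYP-D3(BJ)/def2-SVP in the gas phase, and a barrier is counted from the complex of the two partners. For the bonds, the bond orders are of Wiberg's kind, in the IAO basis.

Where do the four atoms stand at the reactant end of the stretch? The calculation gives this answer: at 1% of the stretch of the path in which the bonds change the electronic energy at B3LYP-D3(BJ)/def2-SVP in the gas phase is 14.2 kcal/mol above the complex of the two partners, with N7-C9 at 2.48 Å (bond order 0.05), O2-C1 at 2.62 Å (0.01), O2-N7 at 1.49 Å (0.91).

Next, keep your eye on the same three distances and move to the top of the profile. There, at 47% of that stretch the energy is 39.7 kcal/mol, with N7-C9 at 2.01 Å (bond order 0.46), O2-C1 at 2.22 Å (0.18), O2-N7 at 1.96 Å (0.40). How high is that? The calculation gives a 39.7 kcal/mol barrier in electronic energy above the complex of the two partners at B3LYP-D3(BJ)/def2-SVP in the gas phase. On the same geometries the second method gives a 52.6 kcal/mol barrier in electronic energy above the complex of the two partners at ωB97M-V/def2-TZVP//B3LYP-D3(BJ)/def2-SVP in the gas phase. On the height, the blind forecast of 22.0 kcal/mol for the barrier in electronic energy above the complex of the two partners at B3LYP-D3(BJ)/def2-SVP in the gas phase came out 17.7 kcal/mol too low.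

Where does the top lie among the bond changes? On that question, the blind forecast that the transition state would be central holds: judged by how far the bond changes have come, the transition state is central.

Do the two new bonds change one after the other? On the sequence, the forecast that N7-C9 would change before O2-C1 along the path holds: along the path N7-C9 changes before O2-C1.

And how is the path divided? On its shape, the forecast that the path would run in two stages does not hold: along the path the bonds change in one stage.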